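`C[C@@H:9]1[CH:3]=[C:4](C(=O)C(F)(F)F)[CH2:2][N:1]=[N:7]1>>C/[CH:9]=[CH:3]\[C:4](C(=O)C(F)(F)F)=[CH2:2].[N:1]#[N:7]`

`C[C@@H:9]1[CH:3]=[C:4](c2ccc(F)cc2)[CH2:2][N:1]=[N:7]1>>C/[CH:9]=[CH:3]\[C:4](c1ccc(F)cc1)=[CH2:2].[N:1]#[N:7]`

Read from left to right, both reactions drawn here are of one class: each is a retro-Diels-Alder loss of dinitrogen from a 3,6-dihydropyridazine to a diene.

Common to the trifluoroacetyl member and the 4-fluorophenyl member is the ring: each reactant is a six-membered ring of C9, C3, C4, C2, N1 and N7, with a carbon-carbon double bond C3-C4, a nitrogen-nitrogen double bond N1-N7, a methyl group on the stereocentre C9 and a methylene group at C2. Common as well is the change of bonds. C9-N7 and C2-N1 break, and no bond forms between atoms that were unbonded; N1 and N7 leave the ring as one molecule. In the same step C9-C3 rises to a double bond, C4-C2 rises to a double bond, C3-C4 drops to a single bond and N1-N7 rises to a triple bond. The one group that is changed stands on C4: in the trifluoroacetyl member it is attached through its carbonyl carbon, in the 4-fluorophenyl member through a ring carbon. C4 keeps all its neighbours; it is bonded directly to C2, an atom that loses its bond to N1, and lies two bonds from C9. The products are dinitrogen and an open-chain conjugated diene, its chain running from C9, which bears the methyl group, through C3 and C4 to the terminal methylene C2, with the changed group still on C4.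

Every barrier below is computed at B3LYP-D3(BJ)/def2-SVP in the gas phase; both kinds of energy rest on the geometries computed at B3LYP-D3(BJ)/def2-SVP, and the harmonic frequencies are computed there too; gaps of 1.0 kcal/mol or less are left uncalled; the two barriers have one kind of zero: the reactant at its lowest located minimum; zero-point-corrected means that the zero-point energy of the harmonic vibrations is added to the electronic energy.

The trifluoroacetyl member comes to a barrier of 12.0 kcal/mol in electronic energy, the 4-fluorophenyl member to one of 14.4 kcal/mol, a gap of 2.4 kcal/mol with the trifluoroacetyl member as the lower.

In the zero-point-corrected energy the calculation gives 10.2 kcal/mol for the trifluoroacetyl member and 12.6 kcal/mol for the 4-fluorophenyl member: the trifluoroacetyl member has the lower one, by 2.4 kcal/mol.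

Going from electronic energy to the zero-point-corrected energy, the barrier of the trifluoroacetyl member moves by -1.8 kcal/mol, that of the 4-fluorophenyl member by -1.8 kcal/mol: taken as the 4-fluorophenyl member's barrier less the trifluoroacetyl member's, the gap is +2.4 kcal/mol before the change and after, no move to the tenth.

With 315 pairs of 253 reactions of this class counted, a single barrier moves by a median of 1.8 kcal/mol, the gap of a pair by a median of 0.1 kcal/mol, signs left aside; eight of ten gaps keep within 0.3 kcal/mol; 144 of the pairs have a gap that is called in electronic energy: in the zero-point-corrected energy the order is kept in 131 of these, turned round in none and too close to call in 13; this pair is one of those counted.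

Turning to a further pair of the class, the gap in the zero-point-corrected energy is estimated as the gap in electronic energy, plus or minus 0.3 kcal/mol in eight cases of ten; the barriers themselves move at least twice as far: 1.8 kcal/mol in the median against 0.1 kcal/mol; how true the harmonic treatment is lies outside these numbers.

This pair's gap moves by 0.0 kcal/mol, within the 0.3 kcal/mol that eight of ten keep; the order of the two holds, with the trifluoroacetyl member the lower in electronic energy as in the zero-point-corrected energy.

How often such an estimate holds was counted on some computed cases of the class; for further cases it may hold less often.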